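In `N/[CH:7]=[CH:2]\[C:9](N)(O)[OH:6]>>N[CH:7]1[CH:2]([OH:6])[C:9]1(N)O`, C9-C7 and C2-O6 have to be made and C9-O6 has to be broken. This step is classed by the bonds that change in it: a carbon-carbon bond forms, a carbon-oxygen bond forms, a carbon-oxygen bond breaks and a carbon-carbon double bond becomes a single bond; the other members are steps that start from one molecule, taken from a public data set and computed anew, that share this pattern. In the steps of one class the same bonds change and the same ones share an atom; the members have at most 10 non-hydrogen atoms. The reactant is a single open-chain molecule of seven non-hydrogen atoms, built on the three carbon atoms C7, C2 and C9. C7 is a chain end: it carries an amino group and one hydrogen atom and is joined to C2 by the double bond. C2 carries one hydrogen atom and the single bond to C9. The amino group on C7 and the carbon C9 stand cis across the double bond. C9, the other chain end, has no hydrogen atom and makes four single bonds: to C2, to an amino group, to an unlabelled hydroxyl group and to the hydroxyl group of O6. At the saddle point the reacting atoms form a ring of four atoms. The product is a cyclopropane: the new bond C9-C7 closes a three-membered ring of C7, C2 and C9, and C2-C7 drops to a single bond. In this ring C7 bears the amino group and a hydrogen atom, C2 bears the hydroxyl group of O6 and a hydrogen atom, and C9 bears an amino group and the unlabelled hydroxyl group. Geometries from B3LYP-D3(BJ)/def2-SVP; on them electronic energies in the gas phase, barriers from the minimum at the reactant end of the path. At M06-2X/def2-TZVP this step's barrier is 61.9 kcal/mol, at ωB97M-V/def2-TZVP 60.5 kcal/mol: a move by -1.4 kcal/mol. Over 125 steps of the class, computed alike, that change has a median of -2.7 kcal/mol; its middle eight tenths run from -3.8 kcal/mol to -1.8 kcal/mol: this step lies over the upper end of that span. The rule to carry over to a next step of this class computed alike: barrier at M06-2X/def2-TZVP plus the class's median gives the barrier at ωB97M-V/def2-TZVP, within 1.1 kcal/mol for eight of ten or more of the steps counted. Left as it stands, this step's 61.9 kcal/mol at M06-2X/def2-TZVP lies 1.4 kcal/mol from its barrier at ωB97M-V/def2-TZVP; the sum with the median, 59.2 kcal/mol, is 1.3 kcal/mol off, outside the allowance. This step is one of the 125 steps counted.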